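The reactant side of `CC(=O)[C:3]1=[CH:5]CCC[C@@H:7]1[N:4]=[N+:1]=[N-:8]>>CC(=O)[C:3]1=[CH:7]CCC[C@H:5]1[N:8]=[N+:1]=[N-:4]` is a six-membered carbon ring with two substituents on neighbouring ring atoms. An acetyl group stands on C3, and C3 is doubly bonded to C5, which carries one hydrogen. An azide group stands on C7, the other ring neighbour of C3, and C7 carries one hydrogen too. The azide group is attached through N4; N1 is its central nitrogen and N8 its terminal nitrogen. The three remaining ring atoms are methylene groups. On the product side N8 is attached to C5, so N8-C5 is the new bond and N4-C7 breaks. C7-C3 rises to a double bond and C3-C5 drops to a single bond, and the acetyl group stays on C3. As drawn, from left to right, this step is a [3,3]-sigmatropic shift of an allylic azide (Winstein rearrangement). The two sides of this step are mirror images of one molecule, which a drawing without stereo marks does not show: the step is degenerate.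

The saddle point and the minima on both sides were optimised at B3LYP-D3(BJ)/def2-SVP in the gas phase; every other level here is a single point on those geometries. How high does the barrier stand at the geometry's own level? How far does the number differ at each of the other levels? And what separates the two sides in energy? Barriers are counted from the reactant at its lowest located minimum; unless something else is named they are given in electronic energy, in the gas phase, at B3LYP-D3(BJ)/def2-SVP.

To begin with the basis set, in electronic energy in the gas phase, the change from B3LYP-D3(BJ)/def2-SVP to B3LYP-D3(BJ)/6-31G(d)//B3LYP-D3(BJ)/def2-SVP lowers the barrier, counted from the reactant at its lowest located minimum, by 2.9 kcal/mol. The next level also leaves out the dispersion term: in electronic energy in the gas phase, the change from B3LYP-D3(BJ)/def2-SVP to B3LYP/6-31G(d)//B3LYP-D3(BJ)/def2-SVP moves the barrier, counted from the reactant at its lowest located minimum, by 0.3 kcal/mol, which counts as about the same. For the dispersion term alone, at B3LYP-D3(BJ)/def2-SVP, in electronic energy, the D3(BJ) dispersion term lowers the barrier, counted from the reactant at its lowest located minimum, by 3.1 kcal/mol. The last level changes functional and basis set in one move: in electronic energy in the gas phase, the change from B3LYP-D3(BJ)/def2-SVP to PBE0-D3(BJ)/def2-TZVP//B3LYP-D3(BJ)/def2-SVP moves the barrier, counted from the reactant at its lowest located minimum, by 1.0 kcal/mol, which counts as about the same.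

Now the barriers themselves, in the same order. The geometry's own level has a 24.8 kcal/mol barrier in electronic energy above the reactant at its lowest located minimum at B3LYP-D3(BJ)/def2-SVP in the gas phase. The first single point gives a 21.9 kcal/mol barrier in electronic energy above the reactant at its lowest located minimum at B3LYP-D3(BJ)/6-31G(d)//B3LYP-D3(BJ)/def2-SVP in the gas phase. Next comes a 25.1 kcal/mol barrier in electronic energy above the reactant at its lowest located minimum at B3LYP/6-31G(d)//B3LYP-D3(BJ)/def2-SVP in the gas phase. The counterpart of the geometry's own level with the dispersion term left out has a 27.9 kcal/mol barrier in electronic energy above the reactant at its lowest located minimum at B3LYP/def2-SVP//B3LYP-D3(BJ)/def2-SVP in the gas phase. The last single point yields a 25.8 kcal/mol barrier in electronic energy above the reactant at its lowest located minimum at PBE0-D3(BJ)/def2-TZVP//B3LYP-D3(BJ)/def2-SVP in the gas phase.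

Between the two sides, the geometry's own level has a 0.0 kcal/mol reaction energy in electronic energy between the separate, relaxed molecules of the two sides at B3LYP-D3(BJ)/def2-SVP in the gas phase. The first single point gives a 0.0 kcal/mol reaction energy in electronic energy between the separate, relaxed molecules of the two sides at B3LYP-D3(BJ)/6-31G(d)//B3LYP-D3(BJ)/def2-SVP in the gas phase, and the next gives a 0.1 kcal/mol reaction energy in electronic energy between the separate, relaxed molecules of the two sides at B3LYP/6-31G(d)//B3LYP-D3(BJ)/def2-SVP in the gas phase. With the dispersion term left out of the geometry's own level, the calculation has a 0.1 kcal/mol reaction energy in electronic energy between the separate, relaxed molecules of the two sides at B3LYP/def2-SVP//B3LYP-D3(BJ)/def2-SVP in the gas phase. The last single point yields a 0.0 kcal/mol reaction energy in electronic energy between the separate, relaxed molecules of the two sides at PBE0-D3(BJ)/def2-TZVP//B3LYP-D3(BJ)/def2-SVP in the gas phase.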